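`N#Cc1ccc([N:1]=[N+:9]=[N-:6])cc1.C/[CH:2]=[CH:5]/C=O>>C[C@@H:2]1[N:1](c2ccc(C#N)cc2)[N:9]=[N:6][C@H:5]1C=O`

`C[Si](C)(C)[N:1]=[N+:9]=[N-:6].C/[CH:2]=[CH:5]/C=O>>C[Si](C)(C)[N:1]1[N:9]=[N:6][C@H:5](C=O)[C@H:2]1C`

The two reactions drawn here belong to one class: read from left to right, each is a 1,3-dipolar cycloaddition of an azide to an alkene.

In both reactions the alkene is the same molecule, crotonaldehyde, `C/[CH:2]=[CH:5]/C=O`: the double bond C2-C5 carries a methyl group on C2 and an aldehyde group on C5, and these two groups stand trans across it. Both azides also share a chain of three nitrogen atoms, N1, N9 and N6, with a formal positive charge on the central atom N9 and a formal negative charge on the terminal atom N6. In each reaction two bonds form, N1-C2 and N6-C5. No bond is drawn as breaking outright; N1-N9 drops to a single bond, and C2-C5 drops to a single bond. The one group that is changed sits directly on N1, an atom that gains a bond. In the 4-cyanophenyl member, N1 is bonded to a carbon atom of a benzene ring, and the cyano group stands on the ring carbon opposite that atom. In the trimethylsilyl member, N1 is bonded to a silicon atom that carries three methyl groups. Each product contains a ring of five atoms, N1, N9, N6, C5 and C2, with a double bond between N9 and N6. The ring carries the methyl group on C2, the aldehyde group on C5, and the changed group on N1.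

No structure is optimised anew for either level: the geometries are those of B3LYP-D3(BJ)/def2-SVP; a barrier means, for both members, the height above the separated molecules; which barrier is the lower is said only for gaps over 1.0 kcal/mol; every barrier below is an electronic energy in the gas phase. At B3LYP/def2-SVP one finds a barrier of 20.1 kcal/mol for the 4-cyanophenyl member and of 22.3 kcal/mol for the trimethylsilyl member; the gap is 2.2 kcal/mol, and the lower barrier is the 4-cyanophenyl member's. At B3LYP-D3(BJ)/def2-SVP the barrier is 12.0 kcal/mol for the 4-cyanophenyl member and 12.7 kcal/mol for the trimethylsilyl member; the gap, 0.7 kcal/mol, is too close to call. From B3LYP/def2-SVP to B3LYP-D3(BJ)/def2-SVP the 4-cyanophenyl member's barrier moves by -8.1 kcal/mol and the trimethylsilyl member's by -9.6 kcal/mol; the gap, the trimethylsilyl member's barrier less the 4-cyanophenyl member's, goes from +2.2 kcal/mol to +0.7 kcal/mol: a move of 1.5 kcal/mol. Across 490 counted pairs of 505 reactions in this class, the same change of level moves a barrier by 7.5 kcal/mol in the median and a pair's gap by 0.6 kcal/mol, sizes without sign; eight of ten gaps move by 1.3 kcal/mol or less; where the gap is called at B3LYP/def2-SVP, in 267 pairs, the order holds at B3LYP-D3(BJ)/def2-SVP in 218, turns in 1 and is too close to call in 48; this pair is one of those counted. When a further pair of the class is taken up, carry the gap over from B3LYP/def2-SVP to B3LYP-D3(BJ)/def2-SVP unchanged and allow 1.3 kcal/mol, which covers eight cases of ten; against a gap's 0.6 kcal/mol, a barrier's own median move is 7.5 kcal/mol: twice as much or more; these numbers leave aside how near either level comes to the truth. The gap of this pair moves by 1.5 kcal/mol, which lies beyond the 1.3 kcal/mol that covers eight cases of ten; the order of the two is called at B3LYP/def2-SVP and too close to call at B3LYP-D3(BJ)/def2-SVP.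

How often such an estimate holds was counted on some computed cases of the class; for further cases it may hold less often.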